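`C[C@H:8]1[CH:6]=[C:3](Cl)[CH2:1][O:5][C:2]1=O>>C/[CH:8]=[CH:6]/[C:3](Cl)=[CH2:1].O=[C:2]=[O:5]`

`C[C@@H:8]1[CH:6]=[C:3](C(F)(F)F)[CH2:1][O:5][C:2]1=O>>C/[CH:8]=[CH:6]/[C:3](C(F)(F)F)=[CH2:1].O=[C:2]=[O:5]`

Read from left to right, both reactions drawn here are of one class: each is a retro-hetero-Diels-Alder loss of carbon dioxide from a 3,6-dihydro-2-pyranone to a diene.

One swap separates the two drawings: the chloro member has a chlorine atom on C3, and the trifluoromethyl member has a trifluoromethyl group on that atom. Each reactant is a six-membered cyclic ester with one carbon-carbon double bond in the ring. Walking round the ring, for my own later sanity: C2 is the carbonyl carbon, bonded to the ring oxygen O5 and to C8; C8 carries the methyl group and is bonded to C6; C6 is double-bonded to C3; C3 is bonded to the methylene carbon C1; C1 is bonded to O5. The bond changes are the same for both members. C8-C2 breaks and C1-O5 breaks; the drawing has no bond that forms. C8-C6 rises to a double bond, as do C3-C1 and O5-C2, and C6-C3 drops to a single bond. Now the spot to remember: the varied group sits on C3, which keeps all its neighbours. C3 is next to C1, one end of the breaking C1-O5 bond, and two bonds away from C8 by way of C6. The products are a diene with the chain C1, C3, C6, C8, still bearing the varied group on C3 and the methyl group on C8, and carbon dioxide, made of C2, O5 and the carbonyl oxygen.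

Electronic energy and the gas phase apply to every barrier here; one set of geometries, from B3LYP-D3(BJ)/def2-SVP, serves both levels; the two barriers have the same kind of zero: the reactant at its lowest located minimum; gaps of 1.0 kcal/mol or less are left uncalled. For the chloro member the barrier at M06-2X/def2-TZVP is 47.8 kcal/mol, for the trifluoromethyl member it is 46.5 kcal/mol; between the two lies a gap of 1.3 kcal/mol, the trifluoromethyl member being the lower. At ωB97M-V/def2-TZVP the barrier is 46.4 kcal/mol for the chloro member and 45.4 kcal/mol for the trifluoromethyl member: the two lie 1.0 kcal/mol apart, too close to call. The change from M06-2X/def2-TZVP to ωB97M-V/def2-TZVP moves the chloro member's barrier by -1.4 kcal/mol and the trifluoromethyl member's by -1.1 kcal/mol; taken as the trifluoromethyl member's barrier less the chloro member's, the gap is -1.3 kcal/mol at M06-2X/def2-TZVP and -1.0 kcal/mol at ωB97M-V/def2-TZVP, a move of 0.3 kcal/mol. Across 387 counted pairs of 306 reactions in this class, a barrier's move has a median size of 1.5 kcal/mol, a gap's move one of 0.2 kcal/mol, and eight of ten gaps move by no more than 0.4 kcal/mol; 255 of the pairs have a gap that is called at M06-2X/def2-TZVP: at ωB97M-V/def2-TZVP the order is kept in 243 of these, turned round in none and too close to call in 12; this pair is among those counted. Where a further pair of the class comes in, carry the gap over from M06-2X/def2-TZVP to ωB97M-V/def2-TZVP unchanged and allow 0.4 kcal/mol, which covers eight cases of ten; a single barrier is another matter: its median move, 1.5 kcal/mol, is at least twice the gap's, 0.2 kcal/mol; these numbers are on the change of level alone, not on how true either level is. The gap of this pair moves by 0.3 kcal/mol, which lies within the 0.4 kcal/mol that covers eight cases of ten; and the order that is called at M06-2X/def2-TZVP cannot be called at ωB97M-V/def2-TZVP.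

How often such an estimate holds was counted on some computed cases of the class; for further cases it may hold less often.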